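A: Begin with the reactant itself, `C[C:6]1=[N:8][O:4][NH:7][CH:5]1N`, all bonds as drawn. It is a five-membered ring: O4 is bonded to N8 and to N7, N7 to C5, C5 to C6, and C6 is doubly bonded to N8. C6 carries a methyl group, C5 an amino group, N7 a hydrogen.

B: And the products?

A: Two fragments, `[NH2+]=[CH:5][NH:7][O-:4]` and `C[C:6]#[N:8]`. The whole reaction is `C[C:6]1=[N:8][O:4][NH:7][CH:5]1N>>[NH2+]=[CH:5][NH:7][O-:4].C[C:6]#[N:8]`. To get there the ring has to be cut in two places. C5-C6 breaks. O4-N8 breaks. The piece holding C6 and N8 leaves with the methyl group, and there C6-N8 is drawn as a triple bond. The chain of C5, N7 and O4 stays in one piece, with a negative formal charge on O4 and a positive one on the outer nitrogen, whose bond to C5 goes from single to double.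

B: So two ring bonds are cut in a single step. What is open, then? I would ask three things. Do the two bonds go at once or in sequence? Where on the path does the transition state lie? How high is the barrier?

A: Those are the questions. We need conventions to read the path. On bonding, the charges are IAO charges and the bond orders are of Wiberg's kind, in the IAO basis. On energy, energies are given in electronic energy at B3LYP-D3(BJ)/def2-SVP in the gas phase, unless something else is named, and a barrier is counted from the minimum at the reactant end of the path.

B: Then walk along it. Where do you stop, and what do you look at there?

A: At each stop I look at the two ring bonds that are cut, their lengths and bond orders side by side, and at the energy. The stop nearer the reactant end is this one: 24% into the stretch of the path in which the bonds change, the electronic energy at B3LYP-D3(BJ)/def2-SVP in the gas phase stands at 12.8 kcal/mol above the minimum at the reactant end of the path; C5-C6 is 1.57 Å long (bond order 0.86), O4-N8 is 1.80 Å long (0.71).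

B: That gives both bonds at one place. Is the sequence settled by the calculation over the whole path?

A: It is: along the path O4-N8 changes before C5-C6.

B: And does the path show an intermediate between the two cuts, or is it one continuous event?

A: In the computed profile, the path runs in one stage.

B: Next question, the position of the saddle point.

A: By the calculation, the transition state lies at 58% of the stretch of the path in which the bonds change.

B: Then let us look beyond it, on the product side. Same things to watch, I take it: the two ring bonds and the energy.

A: Yes. The second stop lies past the saddle point: 76% into the stretch of the path in which the bonds change, the electronic energy at B3LYP-D3(BJ)/def2-SVP in the gas phase stands at 16.7 kcal/mol above the minimum at the reactant end of the path; C5-C6 is 2.15 Å long (bond order 0.23), O4-N8 is 2.30 Å long (0.17).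

B: That leaves the height. What does the top of this path come to?

A: The path has a 21.6 kcal/mol barrier in electronic energy above the minimum at the reactant end of the path at B3LYP-D3(BJ)/def2-SVP in the gas phase.

B: Is there a second level on the same geometries?

A: There is, and it yields a 29.6 kcal/mol barrier in electronic energy above the minimum at the reactant end of the path at ωB97M-V/def2-TZVP//B3LYP-D3(BJ)/def2-SVP in the gas phase.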